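Look at the reactant, `CC[C:1]1([O:5][CH:3]=O)C[CH:9]1C`, and read off what sits where. C1 is a ring carbon of a three-membered ring; it bears an ethyl group and the oxygen O5. O5 in turn is bonded to C3, the formyl carbon, which has one hydrogen and a doubly bonded oxygen of its own. C9 is the neighbouring ring carbon, and it carries a methyl group. Now put the product beside it: `CC[C:1](C[CH:9](C)[CH:3]=O)=[O:5]`. What has to change between the two drawings? C9-C3 forms. C9-C1 breaks, so the three-membered ring is gone in the product. C3-O5 breaks. C1-O5 rises to a double bond, and the product has a ketone at C1 and an aldehyde at C3. The four reacting atoms, C9, C1, O5 and C3, make a ring of four atoms at the saddle point.

What would you guess from the drawings alone? A forecaster who saw only the structures reasoned that opening the small ring should be the readier part of the change. It reasoned that the methyl group on C9 could support the character building there, and that the lone pairs of O5 could feed into C1. The forecaster thought that the formyl carbon would accept a new bond only reluctantly, so the contact between C9 and C3 was expected to be the longer of the two distances at C9. It therefore expected the ring bond to be further along than the new bond. On the height of the barrier, the forecaster argued that four-centre shifts should be costly, and that the ring opening and the oxygen's help should take something off the price.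

Now to the saddle point itself. How long are the three partial bonds? The calculation gives 2.07 Å for C9-C3 and 2.00 Å for C9-C1 and 1.62 Å for C3-O5 at the transition state. On the new bond: the forecast of 2.30 Å for C9-C3 came out 0.23 Å too long. On the ring bond: the forecast of 2.15 Å for C9-C1 came out 0.15 Å too long, which counts as a hit.

Beside the lengths you have a second yardstick. A word on what it means here: bond orders are Wiberg bond orders in the IAO basis and charges are IAO charges, at B3LYP-D3(BJ)/def2-SVP on the data set's geometries. On how much each bond has changed: C9-C3 has made 43% of its change in bond order at the transition state, and C9-C1 has made 63% of its change in bond order. For the ester bond, C3-O5 has made 46% of its change in bond order. On that bond and the new bond: C3-O5 and C9-C3 are about equally far along at the transition state. On the two bonds at C9: the blind forecast that C9-C1 would be further along than C9-C3 at the transition state has the numbers leaning in its favour: they put C9-C1 ahead, though not by enough on every measure for a firm call. And what about the carbonyl at C1? The calculation finds C1-O5 with a bond order of 1.22 at the transition state. Where does the saddle point stand between the two sides? By the calculation, the saddle point is central.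

Only now do you ask about energy, and a convention comes with it: barriers are counted from the reactant as the data set optimised it on its own; unless something else is named they are given in electronic energy, in the gas phase, at B3LYP-D3/TZVP. The RGD1 data set gives the energies, at B3LYP-D3/TZVP; ours, on the set's geometries, are the bond orders and charges, at B3LYP-D3(BJ)/def2-SVP; the set assigned the saddle point to this reaction with a trained classifier, and it reports no path followed from it at a DFT level. How high is the climb? The calculation gives a 61.2 kcal/mol barrier in electronic energy at B3LYP-D3/TZVP in the gas phase (above the reactant as the data set optimised it on its own). On that number: the blind forecast of 38.0 kcal/mol for the barrier in electronic energy at B3LYP-D3/TZVP in the gas phase (above the reactant as the data set optimised it on its own) came out 23.2 kcal/mol too low. How do the two sides compare? The calculation finds a reaction energy in electronic energy at B3LYP-D3/TZVP in the gas phase (between the molecules of the two sides, each as the data set optimised it on its own) that comes to -15.2 kcal/mol. For the way back the calculation gives a 76.4 kcal/mol reverse barrier in electronic energy at B3LYP-D3/TZVP in the gas phase (above the product as the data set optimised it on its own).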